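`O=C(C[C@@:5]1([Cl:8])[N:1]=[N:2]1)C(F)(F)F`

Next to the reacting atoms stand a chlorine atom and a methylene group, both on C5, and the methylene group is bonded to a carbonyl group that carries a trifluoromethyl group. The reaction as drawn is `O=C(C[C@@:5]1([Cl:8])[N:1]=[N:2]1)C(F)(F)F>>O=C(C[C:5][Cl:8])C(F)(F)F.[N:1]#[N:2]`. The step drawn here, read from left to right, is a loss of dinitrogen from a diazirine to a carbene. The reactant `O=C(C[C:5]1([Cl:8])[N:1]=[N:2]1)C(F)(F)F` contains a three-membered ring of one carbon atom and two nitrogen atoms, joined by two carbon-nitrogen single bonds and one nitrogen-nitrogen double bond. In the labels, the ring carbon is C5 and the ring nitrogens are N1 and N2. C5 has four bonds as drawn: to N1, to N2, to Cl8 and to the methylene carbon. That methylene carbon bears two hydrogen atoms and links C5 to the carbonyl carbon, which is bonded to the carbonyl oxygen and to the carbon of the trifluoromethyl group. The carbonyl group and the trifluoromethyl group hold no labelled atom. One carbon atom separates C5 from the carbonyl carbon. Two bonds break: C5-N1 and C5-N2. The ring is gone in the products, and N1 and N2 leave as the separate molecule `[N:1]#[N:2]`, in which N1-N2 is drawn as a triple bond. The other product, `O=C(C[C:5][Cl:8])C(F)(F)F`, is the carbene: C5 now has two drawn bonds, one to Cl8 and one to the methylene carbon. Electronic energies in the gas phase, barriers from the reactant at its lowest located minimum; both levels on geometries from B3LYP-D3(BJ)/def2-SVP. At B3LYP-D3(BJ)/def2-SVP this step's barrier is 34.1 kcal/mol, at B3LYP-D3(BJ)/def2-TZVP 29.8 kcal/mol: a move by -4.3 kcal/mol. That move has a median of -4.4 kcal/mol in its class (56 steps computed alike) and runs from -5.3 kcal/mol to -3.3 kcal/mol in eight of ten: this step lies inside that span. For a next step of this class computed alike: add the class's median to the barrier at B3LYP-D3(BJ)/def2-SVP and allow for 1.1 kcal/mol: in eight of ten or more of these steps the sum lay that near the barrier at B3LYP-D3(BJ)/def2-TZVP. For this step the sum is 29.7 kcal/mol and the barrier at B3LYP-D3(BJ)/def2-TZVP 29.8 kcal/mol: 0.1 kcal/mol apart, within the allowance; taken as it is, the barrier at B3LYP-D3(BJ)/def2-SVP misses that at B3LYP-D3(BJ)/def2-TZVP by 4.3 kcal/mol; this step is itself among the 56 steps counted.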